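In `CC(=O)[C:6]#[N+:2][N-:5]C.N#C/[CH:4]=[CH:8]/C#N>>CC(=O)[C:6]1=[N:2][N:5](C)[C@@H:8](C#N)[C@@H:4]1C#N`, two bonds have to be made, C6-C4 and N5-C8, while C6-N2 drops to a double bond and C4-C8 drops to a single bond.

As drawn, from left to right, this step is a 1,3-dipolar cycloaddition of a nitrile imine to an alkene.

The nitrile imine supplies three of the reacting atoms as a chain: C6, N2 and N5. C6 is triply bonded to N2 and carries an acetyl group as its one substituent, so a ketone carbonyl stands directly on this reacting carbon. N2 bears the formal positive charge and has no substituent; its only neighbours are C6 and N5. N5 bears the formal negative charge and carries a methyl group.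

The alkene supplies the other two reacting atoms, C4 and C8, joined by a double bond. Each of these carbons holds one hydrogen and one cyano group, and the two cyano groups are drawn on opposite sides of the double bond. The two alkene carbons carry identical substituents, so the drawn alkene is the same molecule whichever of them is labelled C4. The labels pair C6 with C4 and N5 with C8, the two ends of the chain meeting the two ends of the double bond.

What is new in the product is a five-membered ring of C6, N2, N5, C8 and C4. C6 now holds the acetyl group and a double bond to N2, and N5 is a neutral ring nitrogen with its methyl group. C4 and C8 are saturated ring carbons, each with its hydrogen and cyano group, and both are drawn as defined stereocentres. The product carries no formal charge.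

Gas phase, electronic energies, barriers from the complex of the two partners; the geometries come from B3LYP-D3(BJ)/def2-SVP. The barriers here count from the complex to which the two molecules first bind: at B3LYP-D3(BJ)/def2-SVP it lies 10.3 kcal/mol below them, and from them the barrier would read -0.7 kcal/mol, a negative number. One caution: in a basis of this size each partner borrows the other's basis functions once the two are close, which lowers the complex and the transition state by a few kcal/mol against the separated molecules (basis-set superposition). The barrier of this step: 9.6 kcal/mol at B3LYP-D3(BJ)/def2-SVP; 11.3 kcal/mol at ωB97M-V/def2-TZVP; the move, +1.7 kcal/mol. Its class, 285 steps computed alike, has a median of +1.8 kcal/mol for that change, with eight of ten from +0.5 kcal/mol to +3.1 kcal/mol: this step lies inside that span. In eight of ten or more of these steps the class's median, added to the barrier at B3LYP-D3(BJ)/def2-SVP, gave the barrier at ωB97M-V/def2-TZVP to within 1.3 kcal/mol: on a next step of the class computed alike allow for that much. For this step the sum is 11.4 kcal/mol and the barrier at ωB97M-V/def2-TZVP 11.3 kcal/mol: 0.1 kcal/mol apart, within the allowance; taken as it is, the barrier at B3LYP-D3(BJ)/def2-SVP misses that at ωB97M-V/def2-TZVP by 1.7 kcal/mol; this step is itself among the 285 steps counted.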